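Question: for the rearrangement `CCC/[CH:6]=[CH:8]/[CH2:2][O:9][CH:3]=[CH2:5]>>CCC[C@@H:6]([CH2:5][CH:3]=[O:9])[CH:8]=[CH2:2]` through a boat transition state, how high is the barrier, how long are the two changing bonds at the saddle point, and where on the path does that saddle point lie?

The forecaster could see the two drawn structures, the bonds that change, the boat shape of the ring and the method to be used. It could see no energy, no distance and no bond order. The structures themselves say this. In `CCC/[CH:6]=[CH:8]/[CH2:2][O:9][CH:3]=[CH2:5]` the oxygen O9 links a vinyl group, C3 and C5, to an allyl group, C2, C8 and C6, and C6 carries a propyl chain. In `CCC[C@@H:6]([CH2:5][CH:3]=[O:9])[CH:8]=[CH2:2]` C5-C6 is a new bond, O9-C2 is lost, C3-O9 rises to a double bond, C2-C8 rises to a double bond, C5-C3 drops to a single bond and C8-C6 drops to a single bond. The six reacting atoms form a ring of six at the transition state.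

The forecaster pictured the electrons moving in a single loop with no intermediate. It reasoned that the boat would cost extra energy relative to the chair through eclipsing of the two three-atom parts of the ring. The forecaster thought that the propyl group on C6 would give only weak electronic help, since the new carbonyl bond was thought to be the main driving force. The barrier was therefore expected to lie slightly above that of an unsubstituted boat. For the geometry, the forecaster argued that the carbon-oxygen bond should be stretched by less than the gap that would still separate the two carbon atoms, because these two atoms were thought to start apart from each other. It reasoned that the boat would compress the ring somewhat, so the carbon-carbon distance should not be pushed out further. The forecaster assumed bond orders near the midpoint for both key bonds and an exothermic reaction without a very great release of energy, and it concluded that the transition state would be central.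

Now to the calculation, beginning with the geometry. The breaking bond starts from an O9-C2 distance of 1.42 Å at the reactant end of the path, and the optimised saddle point has an O9-C2 distance of 2.00 Å at the transition state. On this breaking bond, the forecast of 1.95 Å for O9-C2 was 0.05 Å too short, which counts as a hit. The forming bond shows a C5-C6 distance of 2.43 Å, on its way to a C5-C6 distance of 1.56 Å at the product end of the path. The blind forecast of 2.25 Å for C5-C6 at the transition state was 0.18 Å too short. The saddle point is identified by a single imaginary frequency of 403i cm-1.

The next question is how far each bond has come, and for that a convention is needed: by bond order is meant the Wiberg bond order in the IAO basis, by charge the IAO charge, at B3LYP-D3(BJ)/def2-SVP. The computed structure carries a bond order of 0.36 for O9-C2 at the transition state and a bond order of 0.29 for C5-C6. In terms of progress, O9-C2 has made 61% of its change in bond order, while C5-C6 has made 30% of its change in bond order. The C5-C6 bond thus falls short of the near-midpoint bond order that the forecaster assumed for it. Across both bonds, the two forming and breaking bonds have made 45% of their change in bond order on average. Regarding the place of the saddle point on the path, the blind forecast that the transition state would be central holds: the saddle point is central.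

The energy remains. Its convention is as follows: the level is ωB97M-V/def2-TZVP//B3LYP-D3(BJ)/def2-SVP in the gas phase and the energies are given in electronic energy, unless something else is named; a barrier is counted from the minimum at the reactant end of the path. The path ends at a reaction energy of -14.7 kcal/mol in electronic energy between the minima at the two ends of the path at ωB97M-V/def2-TZVP//B3LYP-D3(BJ)/def2-SVP in the gas phase. The climb to the boat saddle point comes out as a barrier of 36.9 kcal/mol in electronic energy above the minimum at the reactant end of the path at ωB97M-V/def2-TZVP//B3LYP-D3(BJ)/def2-SVP in the gas phase. For this climb, the blind forecast of 33.0 kcal/mol for the barrier in electronic energy above the minimum at the reactant end of the path at ωB97M-V/def2-TZVP//B3LYP-D3(BJ)/def2-SVP in the gas phase was 3.9 kcal/mol too low.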